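Note for later, one step. In `CCO[C:8](=[CH2:6])[CH2:3][N+:1](C)(C)[O-:2]>>CCO[C:8]([CH2:6][O:2][N:1](C)C)=[CH2:3]`, the methylene C3 carries N1, a nitrogen with two methyl groups and the oxide oxygen O2, and next door C8 bears an ethoxy group and a double bond out to the methylene end C6. The step drawn here, read from left to right, is a [2,3]-Meisenheimer rearrangement of an allylic amine oxide. The left side, `[CH2:6]=[C:8]([CH2:3][N+:1](C)(C)[O-:2])OCC`, is one neutral molecule with two formal charges, plus on N1 and minus on O2, and it is both an enol ether and an amine oxide. The right side, `[CH2:3]=[C:8]([CH2:6][O:2][N:1](C)C)OCC`, has no formal charges anywhere: it is a hydroxylamine ether in which O2 bridges N1 and C6, and it is an enol ether too, its alkene now ending in the methylene C3. The new bond is C6-O2, which ties the oxide oxygen to the former alkene end. C3-N1 breaks, and from there on N1 hangs on the carbon skeleton through O2 alone. C8-C3 rises to a double bond, and C6-C8 drops to a single bond. The class is one in which one molecule becomes another; geometries, harmonic frequencies and energies are all computed at B3LYP-D3(BJ)/def2-SVP in the gas phase; for both reaction energies the reactant side's energy is taken off the product side's: a difference between the reactant and the product, each at its lowest located minimum. The correction of this step is -0.9 kcal/mol: its reaction energy is -15.4 kcal/mol in electronic energy and -16.3 kcal/mol with zero-point energy. Every vibration keeps some energy even at absolute zero, its zero-point energy, and the correction is the change of that energy; no molecule is gained or lost here, so the correction reflects stiffer or softer vibrations, not more or fewer of them. Leaving the class aside and counting all 17,607 computed steps in which one molecule becomes another, none larger than 26 non-hydrogen atoms, the middle one of the corrections is 0.0 kcal/mol; four in five stay between -0.9 kcal/mol and +1.9 kcal/mol; where no class is known, the rule by the count of molecules adds nothing to the electronic reaction energy; keep a margin of 1.9 kcal/mol. The 91 steps counted for this class have their median correction at -0.6 kcal/mol, and four in five of the corrections lie between -1.0 kcal/mol and -0.1 kcal/mol; this step lies inside that range. The class's rule gives a further step's reaction energy with zero-point energy as its electronic reaction energy less 0.6 kcal/mol, and its margin is 0.5 kcal/mol, and at least four in five of the counted corrections lie that near the median; a margin here is on the correction alone, not on the reaction energy's own accuracy; 0.5 kcal/mol on a median correction of 0.6 kcal/mol: more than half: what the class adds for a further step is the direction of the correction more than a number. Worked on this step, the rule by the count of molecules keeps -15.4 kcal/mol; the calculation has -16.3 kcal/mol; the two lie 0.9 kcal/mol apart, inside the count's margin of 1.9 kcal/mol. The class's rule yields -15.4 kcal/mol less 0.6 kcal/mol, that is -16.0 kcal/mol, and leaves 0.3 kcal/mol to the computed -16.3 kcal/mol: inside the class's margin of 0.5 kcal/mol; of the two the class's rule lands nearer.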